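What happens along the path of the step `CCC(=O)[C:2]1=[C:9](OC)[CH2:1][N:4]=[N:3][CH2:7]1>>CCC(=O)[C:2]([C:9](OC)=[CH2:1])=[CH2:7].[N:4]#[N:3]`, how high is its barrier, and where does its transition state lie?

The answer starts with the groups on the ring of `CCC(=O)[C:2]1=[C:9](OC)[CH2:1][N:4]=[N:3][CH2:7]1`. C2 carries the propanoyl group, attached through its ketone carbon. C9, its neighbour, carries the methoxy group, attached through oxygen. These two ring carbons share the double bond of the ring. C1 is a methylene carbon between C9 and N4, and C7 is a methylene carbon between C2 and N3. N3 and N4 are joined to each other by a double bond. The drawn ring has six atoms. On the right of the reaction stand the diene `[CH2:1]=[C:9](OC)[C:2](=[CH2:7])C(=O)CC` and dinitrogen `N#N`. In the diene, C2 still carries the propanoyl group and C9 still carries the methoxy group, while both former methylene carbons now end the chain.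

As drawn, from left to right, this step is a retro-Diels-Alder loss of dinitrogen from a 3,6-dihydropyridazine to a diene.

The drawn structures fix the bookkeeping. C1-N4 and C7-N3 break. C1-C9 and C2-C7 each rise to a double bond. N3-N4 rises to a triple bond, and C9-C2 drops to a single bond.

What could one expect from these structures alone? One would expect a strongly exothermic step, since dinitrogen should be a very stable fragment to lose and the diene would be conjugated. The forecaster reasoned that so large a driving force should place the transition state early. The forecaster concluded that such a transition state should mean a single stage with no intermediate. The two breaking bonds would not be equivalent. The methoxy group on C9 was thought to act as a donor that would stabilise partial positive character at C1 as C1-N4 loosened, a premise that is probably mistaken, since C9 is the middle carbon of the C1-C9-C2 allyl unit, where a donor cannot share that charge by resonance. The acyl group on C2 was thought to make the cleavage of C7-N3 less favoured. The forecaster concluded that C1-N4 should change before C7-N3. The forecaster reasoned that the high stability of dinitrogen and the methoxy donor should keep the barrier down, and it judged the height on those grounds.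

Now to the path itself. What follows is electronic energy at B3LYP-D3(BJ)/def2-SVP in the gas phase wherever nothing else is named, with each barrier counted from the minimum at the reactant end of the path. The bond orders are of Wiberg's kind, in the IAO basis.

On the climb, the lengths and bond orders of the two carbon-nitrogen bonds are what to look at, together with the energy beside them.

At 25% of the stretch of the path in which the bonds change the electronic energy at B3LYP-D3(BJ)/def2-SVP in the gas phase is 9.7 kcal/mol above the minimum at the reactant end of the path, with C1-N4 at 1.94 Å (bond order 0.58), C7-N3 at 1.62 Å (0.77).

Where on this stretch does the transition state lie? The transition state comes at 32% of the stretch of the path in which the bonds change.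

The climb to that point comes out as a 10.2 kcal/mol barrier in electronic energy above the minimum at the reactant end of the path at B3LYP-D3(BJ)/def2-SVP in the gas phase. Beside it the calculation places a 13.7 kcal/mol barrier in electronic energy above the minimum at the reactant end of the path at ωB97M-V/def2-TZVP//B3LYP-D3(BJ)/def2-SVP in the gas phase.

On the height of this climb, the blind forecast of 22.0 kcal/mol for the barrier in electronic energy above the minimum at the reactant end of the path at B3LYP-D3(BJ)/def2-SVP in the gas phase was 11.8 kcal/mol too high. The blind forecast that the transition state would be early holds: judged by how far the bond changes have come, the transition state is early. For the overall course, the forecast that the path would run in one stage holds: the path has a single stage.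

Do the two carbon-nitrogen bonds change together or one after the other? C1-N4 is half changed at 33% of the stretch of the path in which the bonds change, and C7-N3 is half changed at 44% of that stretch. The blind forecast that C1-N4 would change before C7-N3 along the path has the numbers leaning in its favour: they put C1-N4 ahead, though not by enough on every measure for a firm call.

Beyond the transition state, the same two bonds remain the thing to look at, again with the energy beside them.

At 73% of the stretch of the path in which the bonds change the electronic energy at B3LYP-D3(BJ)/def2-SVP in the gas phase is 7.9 kcal/mol below the minimum at the reactant end of the path, with C1-N4 at 2.37 Å (bond order 0.11), C7-N3 at 2.19 Å (0.15).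

The point at 73% of that stretch is not the path's end: its energy stands 23.4 kcal/mol above the minimum at the product end of the path. The step as a whole has a -31.3 kcal/mol reaction energy in electronic energy between the minima at the two ends of the path at B3LYP-D3(BJ)/def2-SVP in the gas phase. B3LYP-D3(BJ)/def2-SVP puts this step's reaction energy too high: on the same geometries ωB97M-V/def2-TZVP gives -37.8 kcal/mol.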